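On the board stands what the forecaster saw: `C/[CH:3]=[CH:5]/[CH2:2][CH2:4]/[CH:1]=[CH:9]/c1cc(F)cc(F)c1>>C[C@@H:3]([CH:5]=[CH2:2])[C@H:9](c1cc(F)cc(F)c1)[CH:1]=[CH2:4]`. The forecaster thought of six carbons working in one cyclic array of electrons. The step drawn here, read from left to right, is a Cope rearrangement.

Let us read the left-hand chain slowly. We meet a methyl group on C3, a double bond between C3 and C5, two methylene groups joined by the single bond C2-C4, and a double bond between C1 and C9. C9 bears a difluorinated aryl ring. On the right-hand side C3-C9 forms and C2-C4 breaks. C5-C2 rises to a double bond, and so does C4-C1, while C3-C5 and C1-C9 each drop to a single bond. The two new vinyl groups stand on C3 and C9. The ring of the transition state holds six atoms, C3, C5, C2, C4, C1 and C9, and its shape is a boat.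

Now we follow the forecaster's thinking from these structures. The forecaster reasoned that the boat would suffer from eclipsing between the two allylic halves. It expected an unfavorable interaction between the two central carbons as well, and it concluded that the barrier should stand above that of the chair. The aryl ring on C9 should delocalize radical character at that terminus and trim the barrier somewhat. The methyl group on C3 was thought to do a little of the same. The forecaster reasoned that the product would give up the conjugation of the aryl ring with the alkene, and it expected the step to be somewhat uphill. That should push the transition state slightly toward the product side, but it would stay short of late. The forecaster expected C3-C9 to be the longer of the two partial bonds at the saddle point, held out by the aryl and methyl groups at that end. The forecaster concluded that comparable lengths and balanced bond making and breaking would make the transition state central.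

Now we open the calculation and take one question at a time. It locates a saddle point with a single imaginary frequency of 370i cm-1. Before we talk about heights, we fix the convention on the board: unless the sentence names something else, read every energy as electronic energy at PBE0-D3(BJ)/def2-SVP on geometries from B3LYP-D3(BJ)/def2-SVP in the gas phase and every barrier as measured from the reactant at its lowest located minimum. The climb to the saddle point is a barrier that comes to 43.7 kcal/mol in electronic energy above the reactant at its lowest located minimum at PBE0-D3(BJ)/def2-SVP//B3LYP-D3(BJ)/def2-SVP in the gas phase. The blind forecast of 38.0 kcal/mol for the barrier in electronic energy above the reactant at its lowest located minimum at PBE0-D3(BJ)/def2-SVP//B3LYP-D3(BJ)/def2-SVP in the gas phase came out 5.7 kcal/mol too low. At the other end of the step stands a reaction energy that comes to 8.3 kcal/mol in electronic energy between the reactant and the product, each at its lowest located minimum at PBE0-D3(BJ)/def2-SVP//B3LYP-D3(BJ)/def2-SVP in the gas phase.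

We turn to the two bonds that the drawing marks. For the forming bond the optimised structure has C3-C9 at 2.34 Å at the transition state. The forecast of 2.25 Å for C3-C9 came out 0.09 Å too short, which counts as a hit. That bond ends at C3-C9 at 1.57 Å at the product end of the path. The breaking bond sets out from C2-C4 at 1.55 Å at the reactant end of the path and stands at C2-C4 at 2.43 Å at the transition state. The forecast of 2.05 Å for C2-C4 came out 0.38 Å too short. Side by side at the saddle point, C3-C9 at the transition state, 2.34 Å, is shorter than C2-C4, 2.43 Å. The forecaster's guess that C3-C9 would be the longer partial bond does not hold.

Our next question needs a scale, so we write it down: bond orders are Wiberg bond orders in the IAO basis and charges are IAO charges, at B3LYP-D3(BJ)/def2-SVP. The two marked bonds carry a C3-C9 bond order of 0.34 at the transition state and a C2-C4 bond order of 0.27. Around the ring, the bonds that the drawing makes double carry a C5-C2 bond order of 1.56 and a C4-C1 bond order of 1.58. The two that the drawing makes single carry a C3-C5 bond order of 1.41 and a C1-C9 bond order of 1.36.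

We also glance at the atoms, each one at both places on the path. C3 has a charge of -0.13 e on C3 at the reactant end of the path and a charge of -0.09 e on C3 at the transition state. Across the new bond, C9 has a charge of -0.15 e on C9 at the reactant end of the path and a charge of -0.14 e on C9 at the transition state. At the breaking bond, C2 has a charge of -0.23 e on C2 at the reactant end of the path and a charge of -0.27 e on C2 at the transition state. Its neighbour C4 has a charge of -0.23 e on C4 at the reactant end of the path and a charge of -0.28 e on C4 at the transition state.

How far have the two marked bonds come at the saddle point? C3-C9 has made 36% of its change in bond order, and C2-C4 has made 73% of its change in bond order. C2-C4 is further along than C3-C9 at the transition state. By this measure bond making and breaking are less balanced than the forecaster expected. Along the path C3-C9 lags behind C2-C4, and along the path the bonds change in one stage. We can also watch the motion across the saddle point itself. Of the stretching of the two forming and breaking bonds in the imaginary mode, C3-C9 makes up 48%. The step carries a synchronicity of 0.66 at the transition state. The two forming and breaking bonds have made 54% of their change in bond order on average at the transition state. The blind forecast that the transition state would be central holds: the saddle point is central.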